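How high is the barrier of `c1c2c([c:8]([O-:3])ccc2ccc1)/N=N/c1nccs1.Fc1ccc([CH2:5][Br:1])cc1>>c1(ccc(cc1)F)[CH2:5][O:3][c:8]1c(/N=N/c2nccs2)c2c(cc1)cccc2.[Br-:1]`, and how long are the two changing bonds at the saddle point?

On seeing the structures the forecaster thought at once that O3 would attack C5 from the back side in a single step. It expected the two partners to bind strongly to each other before any bond changed. The forecaster reasoned that the oxygen would be a weak nucleophile for an anion. It argued that the charge would spread into the naphthalene ring and on through the azo link into the thiazole ring. That spreading should raise the barrier. The benzylic carbon should be a good substitution centre, and bromide should be a good leaving group. The forecaster weighed these opposing factors in its head and then concluded on one figure for the barrier. For the geometry, the forecaster reasoned that the transition state would lie between moderately early and central. It also thought that a benzylic transition state would be extended, and it put one length on each of the two bonds.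

Now let us turn to the calculation, one item at a time. In the drawing, the substrate is `c1cc2ccccc2c([c:8]1[O-:3])/N=N/c1sccn1` and the fluorobenzyl bromide is `c1(ccc(cc1)F)[CH2:5][Br:1]`. The substrate bears O3 on C8, and the fluorobenzyl bromide bears Br1 on C5. O3-C5 forms and C5-Br1 breaks.

In kind, the step is a halide displacement at carbon by an aryloxide.

The energies and structures come from OrbMol v2, a neural network potential.

Here numbers mean gas-phase electronic energy, counted from the partners' complex, unless said otherwise.

The climb comes out as a 22.6 kcal/mol barrier. The blind guess of 14.0 kcal/mol for the barrier was 8.6 kcal/mol too low. The barrier is that of one initial conformer.

Next, look at the three atoms in line around the reacting carbon: the computed structure shows O3-C5-Br1 at 162° in the transition structure. GFN2-xTB supplied both the charges and the Wiberg bond orders. The bonds around O3 and C5 show O3-C5 with a bond order of 0.42 at the transition state, C5-Br1 with a bond order of 0.32 and O3-C8 with a bond order of 1.34. The substrate has given up charge at the saddle point, and the fluorobenzyl bromide has taken up charge at the transition state.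

Now for the lengths you asked about, beginning with the bond to bromine. The computation yields C5-Br1 of length 1.98 Å in the path's first minimum and a C5-Br1 distance of 2.69 Å at the saddle point. The guess of 2.32 Å for C5-Br1 was 0.37 Å too short.

On the oxygen side, the computed structures show O3-C5 measuring 1.90 Å in the transition structure and an O3-C5 distance of 1.45 Å at the product end of the path. The blind forecast of 2.03 Å for O3-C5 in the transition structure turned out 0.13 Å too long. The potential was trained to match ωB97M-V/def2-TZVPD.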